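I start with what is drawn. The diene is `Br[C:8]([CH:4]=[CH2:2])=[CH2:3]`. Its carbon chain runs C2, C4, C8, C3, and the bromine sits on the inner carbon C8. C2 and C3 are methylene ends. The partner is `O=C1N(C2CC2)C(=O)[CH:6]=[CH:5]1`. C5 and C6 share a double bond inside a five-membered imide ring. Each of them stands next to a carbonyl group. The nitrogen carries a cyclopropyl group.

Now the bonds. C2-C5 forms. C3-C6 forms. C4-C8 rises to a double bond. C2-C4 drops to a single bond, C8-C3 drops to a single bond, and C5-C6 drops to a single bond. The reacting atoms make a ring of six at the transition state, and the approach is exo. The product is `O=C1[C@H]2CC(Br)=CC[C@H]2C(=O)N1C1CC1`.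

What would one expect for the climb? The forecaster reasoned that the two carbonyl groups pull electron density away from the alkene carbons, so that the imide should react readily. It thought the bromine would change the diene's reactivity hardly at all. The cyclopropyl group was expected to stay a spectator. The forecaster concluded that the costs of the approach should be ordinary for a cycloaddition of this kind.

And the energy released? The forecaster reasoned that trading two pi bonds for two sigma bonds should release much energy. It thought that lost conjugation in the imide and the ring fusion would trim that gain.

I need a convention before any energy: the level is ωB97M-V/def2-TZVP//B3LYP-D3(BJ)/def2-SVP in the gas phase and the energies are given in electronic energy, unless something else is named; a barrier is counted from the separated molecules. For this saddle point the calculation gives a barrier in electronic energy above the separated molecules at ωB97M-V/def2-TZVP//B3LYP-D3(BJ)/def2-SVP in the gas phase that comes to 14.6 kcal/mol. The blind forecast of 15.5 kcal/mol for the barrier in electronic energy above the separated molecules at ωB97M-V/def2-TZVP//B3LYP-D3(BJ)/def2-SVP in the gas phase lies 0.9 kcal/mol over the calculated value and counts as a hit. The other side of the step comes out with a reaction energy of -49.7 kcal/mol in electronic energy between the separate, relaxed molecules of the two sides at ωB97M-V/def2-TZVP//B3LYP-D3(BJ)/def2-SVP in the gas phase. On the energy of reaction, the blind forecast of -31.0 kcal/mol for the reaction energy in electronic energy between the separate, relaxed molecules of the two sides at ωB97M-V/def2-TZVP//B3LYP-D3(BJ)/def2-SVP in the gas phase lies 18.7 kcal/mol over the calculated value.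

Next I keep the geometries and change the level. With the saddle point and the minima on both sides kept as optimised at B3LYP-D3(BJ)/def2-SVP, the barrier in electronic energy above the separated molecules in the gas phase comes to 8.0 kcal/mol at B3LYP-D3(BJ)/def2-SVP, 17.4 kcal/mol at B3LYP/6-31G(d), 11.3 kcal/mol at B3LYP-D3(BJ)/def2-TZVP and 14.6 kcal/mol at ωB97M-V/def2-TZVP. Against the geometry's own level I note two shifts. In electronic energy in the gas phase, the change from B3LYP-D3(BJ)/def2-SVP to B3LYP/6-31G(d)//B3LYP-D3(BJ)/def2-SVP raises the barrier, counted from the separated molecules, by 9.4 kcal/mol. In electronic energy in the gas phase, the change from B3LYP-D3(BJ)/def2-SVP to B3LYP-D3(BJ)/def2-TZVP//B3LYP-D3(BJ)/def2-SVP raises the barrier, counted from the separated molecules, by 3.3 kcal/mol.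

The media come at the end. Going from the gas phase to a conductor-like polarizable continuum model of toluene at B3LYP-D3(BJ)/def2-SVP, in electronic energy, moves the barrier, counted from the separated molecules, by 0.0 kcal/mol, which counts as about the same. Going from the gas phase to the SMD (solvation model based on density) continuum model of toluene at B3LYP-D3(BJ)/def2-SVP, in electronic energy, moves the barrier, counted from the separated molecules, by 0.3 kcal/mol, which counts as about the same. Going from the gas phase to a conductor-like polarizable continuum model of acetonitrile at B3LYP-D3(BJ)/def2-SVP, in electronic energy, moves the barrier, counted from the separated molecules, by 0.0 kcal/mol, which counts as about the same. Going from the gas phase to the SMD (solvation model based on density) continuum model of acetonitrile at B3LYP-D3(BJ)/def2-SVP, in electronic energy, moves the barrier, counted from the separated molecules, by 0.4 kcal/mol, which counts as about the same.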